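`CO[CH:4]=[C:5]=O.COC(=O)OC[CH:9]=[O:6]>>COC(=O)OC[C@@H:9]1[C@H:4](OC)[C:5](=O)[O:6]1`

`O=[C:5]=[CH:4]Br.COC(=O)OC[CH:9]=[O:6]>>COC(=O)OC[C@@H:9]1[C@H:4](Br)[C:5](=O)[O:6]1`

The two reactions shown share their class: either one, taken from left to right as drawn, is a [2+2] cycloaddition of a ketene with a carbonyl compound to a beta-lactone.

The methoxy member and the bromo member start from the same aldehyde, whose carbonyl is C9 double-bonded to O6 and whose carbon chain ends in a methyl carbonate. The second molecule on the left-hand side of each reaction is a ketene, with C4 double-bonded to C5 and C5 double-bonded to its own oxygen. The right-hand side holds a single molecule, because the two partners have joined into a four-membered ring. Going round that ring, C4 is bonded to C5, C5 to O6, O6 to C9, and C9 back to C4. Two bonds appear on the right-hand side that the left-hand side lacks: C4-C9 forms, and C5-O6 forms. Two double bonds are gone: C4-C5 drops to a single bond, and C9-O6 drops to a single bond. The one group changed from member to member stands on C4: a methoxy group in the methoxy member, a bromine atom in the bromo member. It stays on that carbon on both sides, so it sits directly on an atom whose bonds change, on the ketene at the left and on the ring at the right.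

Which member has the lower, that is the more negative, reaction energy is said only for differences above 1.0 kcal/mol; a reaction energy is, for both members, the difference between the separate, relaxed molecules of the two sides, left-hand side subtracted from right-hand side; gas phase and electronic energy are common to the four reaction energies; structures are not part of the comparison: reactants and products are those optimised at B3LYP-D3(BJ)/def2-SVP for both levels.

At B3LYP/def2-SVP the reaction energy of the methoxy member is -38.2 kcal/mol and that of the bromo member -31.1 kcal/mol: a difference of 7.1 kcal/mol, and the methoxy member lies lower.

At B3LYP-D3(BJ)/def2-SVP, -42.8 kcal/mol is computed as the reaction energy of the methoxy member, -36.2 kcal/mol as that of the bromo member: the methoxy member is lower in reaction energy by 6.6 kcal/mol.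

Subtracting the methoxy member's reaction energy from the bromo member's gives the energy of a formal exchange: the bromo member's reaction forwards, the methoxy member's backwards.

From B3LYP/def2-SVP to B3LYP-D3(BJ)/def2-SVP, -4.6 kcal/mol is the shift of the methoxy member's reaction energy and -5.1 kcal/mol that of the bromo member's; the difference was +7.1 kcal/mol and becomes +6.6 kcal/mol: a change of 0.5 kcal/mol.

From 357 reactions of this class 461 pairs were formed and counted: this change of level shifts a reaction energy by 5.4 kcal/mol and the difference within a pair by 0.9 kcal/mol, median sizes; in eight pairs out of ten the difference changes by at most 1.5 kcal/mol; a lower member can be named at B3LYP/def2-SVP in 396 pairs: at B3LYP-D3(BJ)/def2-SVP the same member is lower in 379, the other in none, and the call is too close in 17; this pair was itself counted for the class.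

Given a further pair from this class, no correction is applied: the difference at B3LYP/def2-SVP is taken over at B3LYP-D3(BJ)/def2-SVP, and eight times out of ten that misses by 1.5 kcal/mol or less; in 379 of the 396 ranked pairs the lower member stays the same; for a single reaction energy the median shift is 5.4 kcal/mol: at least twice a difference's 0.9 kcal/mol; whether either level is right in itself, these counts do not say.

The rule, applied to this pair, misses by 0.5 kcal/mol, within the 1.5 kcal/mol allowed; the ranking is the same both times: the methoxy member lies lower at B3LYP/def2-SVP and at B3LYP-D3(BJ)/def2-SVP.

How often such an estimate holds was counted on some computed cases of the class; for further cases it may hold less often.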